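The bonds to be made in `c1ccc([C:1]#[N+:4][CH2-:6])cc1.Brc1ccc([C:5]#[CH:3])cc1>>Brc1ccc([C:5]2=[CH:3][C:1](c3ccccc3)=[N:4][CH2:6]2)cc1` are C1-C3 and C6-C5, and what has to be given up is one of the three bonds between C3 and C5 and one of the three between C1 and N4. The step drawn here, read from left to right, is a 1,3-dipolar cycloaddition of a nitrile ylide to an alkyne.

One partner, `c1ccc([C:1]#[N+:4][CH2-:6])cc1`, is the nitrile ylide: a chain of three atoms, C1, N4 and C6, with a triple bond from C1 to N4, a formal positive charge on N4 and a formal negative charge on C6. The other partner, `Brc1ccc([C:5]#[CH:3])cc1`, is a terminal alkyne whose triple bond joins C3 to C5. The product, `Brc1ccc([C:5]2=[CH:3][C:1](c3ccccc3)=[N:4][CH2:6]2)cc1`, is one molecule built around a five-membered ring, which runs C1, C3, C5, C6, N4 and back to C1.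

At the reacting atoms the drawing places a phenyl group on C1, two hydrogens on C6, one hydrogen on C3 and a para-bromophenyl group on C5. The new bonds pair the atoms in one particular way: the hydrogen-bearing alkyne carbon C3 is joined to the phenyl-bearing C1, and the aryl-bearing alkyne carbon C5 is joined to the methylene end C6. In the ring, C3 stands between the two aryl-bearing carbons. C3-C5 is drawn as a double bond in the product, and a double bond also joins C1 to N4 there. The formal charges on N4 and C6 are gone from the product, which is drawn neutral.

The geometries, the harmonic frequencies and the energies all come from one level, B3LYP-D3(BJ)/def2-SVP in the gas phase; in this class two molecules become one; both reaction energies are differences between the separate, relaxed molecules of the two sides, product side less reactant side. The correction of this step is +5.5 kcal/mol: its reaction energy is -94.5 kcal/mol in electronic energy and -89.0 kcal/mol with zero-point energy. Every vibration keeps some energy even at absolute zero, its zero-point energy; two molecules end as one, so free motion has turned into further vibrations, and the product side holds more zero-point energy. Across all classes, over 22,029 computed steps in which two molecules become one (none larger than 28 non-hydrogen atoms), the corrections have their median at +4.5 kcal/mol; +3.4 kcal/mol to +5.6 kcal/mol holds four in five; without a class to go by, the estimate is the electronic reaction energy plus 4.5 kcal/mol, give or take 1.1 kcal/mol. That count is mostly of cycloadditions, though, and a whole class of any kind can lie outside its margin. For the 296 steps counted in this class alone the correction has a median of +5.7 kcal/mol and spans +5.4 kcal/mol to +6.4 kcal/mol in four cases of five; this step lies inside that range. The reaction energy with zero-point energy of a further step of this class is estimated by its electronic reaction energy plus 5.7 kcal/mol, the margin being 0.7 kcal/mol, as far as that range reaches from the median; such a margin covers the correction alone and says nothing of how accurate either reaction energy is. On this step the coarser rule gives -90.0 kcal/mol against -89.0 kcal/mol computed: 1.0 kcal/mol apart, inside the coarser rule's margin of 1.1 kcal/mol. By the class's rule the estimate is -94.5 kcal/mol plus 5.7 kcal/mol, or -88.8 kcal/mol: a gap of 0.2 kcal/mol to the computed -89.0 kcal/mol, inside that rule's margin of 0.7 kcal/mol; the nearer estimate is the class's.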